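Two bonds are at issue in `Clc1ccccc1[C@H:6]([CH:9]=[CH2:7])[S:5][C:4]#[N:1]>>Clc1ccccc1/[CH:6]=[CH:9]\[CH2:7][N:1]=[C:4]=[S:5]`: N1-C7 has to be made and S5-C6 has to be broken. The step drawn here, read from left to right, is a [3,3]-sigmatropic rearrangement of an allylic cyanate or thiocyanate to an isocyanate or isothiocyanate.

What is the molecule on the left? It is an organic thiocyanate. S5 holds two carbons, C6 on one side and the cyano carbon C4 on the other, and C4 is bound to N1, the end of the cyano group. C6 is a stereocentre with four different partners: hydrogen, S5, the vinyl carbon C9 and a benzene ring that bears chlorine on the ring carbon next to the one attached to C6. C7 is the terminal methylene of the vinyl group.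

What is the molecule on the right? It is an isothiocyanate. S5 stands at the end of the chain S5, C4, N1, and N1 carries the methylene C7. C7 is bound to C9, and C9 to C6, which bears one hydrogen and the chlorinated ring and is no longer a stereocentre.

Which other bonds differ between the two sides? C4-S5 rises to a double bond. C6-C9 rises to a double bond, drawn with C7 and the ring on the same side. C9-C7 drops to a single bond. N1-C4 is triple on the left and double on the right.

Reaction energies are differences between the reactant and the product, each at its lowest located minimum; the energies are electronic, in the gas phase; one set of geometries, optimised at B3LYP-D3(BJ)/def2-SVP, serves both levels. This step's reaction energy is -14.2 kcal/mol at B3LYP-D3(BJ)/def2-SVP and -6.3 kcal/mol at ωB97M-V/def2-TZVP; that is a shift of +7.9 kcal/mol. Within the class, over 378 counted steps, the shift has a median of +5.6 kcal/mol, eight of ten from +2.3 kcal/mol to +8.8 kcal/mol; this step, one of those counted, lies inside that span. For a further step of this class, the reaction energy at ωB97M-V/def2-TZVP is estimated as the one at B3LYP-D3(BJ)/def2-SVP plus 5.6 kcal/mol, allowing 3.3 kcal/mol, that span's farthest reach from its median; that margin is on the change of level alone. On this step: -14.2 kcal/mol plus 5.6 kcal/mol gives -8.6 kcal/mol; at ωB97M-V/def2-TZVP the calculation gives -6.3 kcal/mol, 2.3 kcal/mol away, inside the margin.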